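Student: Can you take me through this step, starting from nothing but the drawn structures?

Tutor: How much energy does it cost to turn these two molecules into one ring, and how far have the bonds moved at the top of that climb? Start with the drawing: `CC(=O)O/[CH:3]=[CH:8]/[CH:9]=[CH2:4].C1CC1[CH:5]=[S:7]>>CC(=O)O[C@H:3]1[CH:8]=[CH:9][CH2:4][C@H:5](C2CC2)[S:7]1`. The step drawn here, read from left to right, is a hetero-Diels-Alder reaction of a diene with a thiocarbonyl compound. Partner A is `[CH2:4]=[CH:9]/[CH:8]=[CH:3]/OC(C)=O`, which bears C3, C4, C8 and C9, and partner B is `[S:7]=[CH:5]C1CC1`, which bears C5 and S7.

Read the atoms one at a time. Partner A is an open chain of four carbons, C3, C8, C9 and C4 in that sequence, with a double bond at each end. C4 is a bare methylene end, and C3 carries the oxygen of the ester group. Partner B has a carbon-sulfur double bond, C5-S7, and C5 bears the cyclopropyl group. Comparing the two sides, two bonds form: C4-C5 and C3-S7. The product ring runs through C3, C8, C9, C4, C5 and S7, six atoms, with the ester group on C3 and the cyclopropyl group on C5. In the same step, C5-S7 drops to a single bond, C8-C3 drops to a single bond, C4-C9 drops to a single bond, and C9-C8 rises to a double bond.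

That leaves several questions open. How long are the new contacts at the saddle point? How much bonding do they carry there? Which partner gives electrons? And what is the price?

Take the lengths. The transition state of this path is exo, and the optimised structure has 2.22 Å for C4-C5 and 2.53 Å for C3-S7 at the transition state. At the close of the step come C4-C5 measuring 1.55 Å at the product end of the path and C3-S7 measuring 1.87 Å.

Bond orders are the second measure of bonding: here charges are IAO charges and bond orders are Wiberg bond orders in the IAO basis, at B3LYP-D3(BJ)/def2-SVP. The saddle point has C4-C5 with a bond order of 0.37 at the transition state and C3-S7 with a bond order of 0.31. On average the two forming bonds stand at 34% of their change in bond order. The double bond of partner B appears as C5-S7 with a bond order of 1.48. Along the chain of partner A the calculation finds C9-C8 with a bond order of 1.36, C4-C9 with a bond order of 1.51 and C8-C3 with a bond order of 1.46.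

Where does all this place the saddle point between reactants and product? This is an early transition state. How do the bonds move along the path? Along the path the bonds change in one stage.

Which partner gives electrons on the way up? Partner A has given up 0.14 e of charge at the transition state, and partner B has taken up 0.14 e of charge at the transition state. The frontier orbitals offer two pairings to set beside that: the gap from the HOMO of partner B to the LUMO of partner A at B3LYP-D3(BJ)/def2-SVP, 4.8 eV, is larger than the gap from the HOMO of partner A to the LUMO of partner B at B3LYP-D3(BJ)/def2-SVP, 4.2 eV.

Now the price. Energies are given in electronic energy at ωB97M-V/def2-TZVP//B3LYP-D3(BJ)/def2-SVP in the gas phase and a barrier is counted from the separated molecules, unless something else is named. In the calculation, keeping the structures of the saddle point and of the minima on both sides as B3LYP-D3(BJ)/def2-SVP gave them, the barrier in electronic energy above the separated molecules in the gas phase is 4.2 kcal/mol at B3LYP-D3(BJ)/def2-SVP, 4.8 kcal/mol at B3LYP-D3(BJ)/6-31G(d), 7.4 kcal/mol at M06-2X/6-31G(d), 2.5 kcal/mol at PBE0-D3(BJ)/def2-SVP and 10.5 kcal/mol at ωB97M-V/def2-TZVP.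

What does it cost to bend each partner into shape? The 15.3 kcal/mol of electronic energy to distort partner A, the 7.2 kcal/mol of electronic energy to distort partner B and the electronic interaction energy of -18.3 kcal/mol between them add up to the barrier of 4.2 kcal/mol in electronic energy above the separated molecules at B3LYP-D3(BJ)/def2-SVP in the gas phase.

And where does the step end? The ring closes with a -40.7 kcal/mol reaction energy in electronic energy between the separate, relaxed molecules of the two sides at ωB97M-V/def2-TZVP//B3LYP-D3(BJ)/def2-SVP in the gas phase.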